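Start with the structures: `C[C@@H:3](O)[C@H:7]1C[C@H:4]1[CH3:5]>>C/[C:3](O)=[CH:7]\C[CH2:4][CH3:5]`. The forecaster thought of one concerted shift around a closed array of atoms. C3 bears a methyl group, a hydroxyl group and H3, and it is joined to C7 of a three-membered ring. C4 of that ring bears the methyl carbon C5, which holds H5. The bonds C3-H3, C5-H5 and C7-C4 break, while C5-H3 and C4-H5 form. The bond C3-C7 rises to a double bond. The ring is gone in the product, and C4 and C5 end as the tail of an open chain.

The forecaster pictured H3 passing to C5 and H5 passing to C4 while the ring opened. It reasoned that moving two hydrogens at once through an awkward array would be costly. The forecaster concluded that the barrier should stand above that of a simple ring opening, and it guessed a figure for it. The forecaster argued that the coupling of all these motions should give a central transition state. It expected C3-H3 to be clearly stretched there and C4-H5 to be still long, and it guessed a length for each.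

What has to be known before anything else? Is there a saddle point for this shift at all? The optimised structure has a single imaginary frequency of 1464i cm-1. The reacting atoms form a ring of six atoms there.

Any energy needs its reference, and here the level is ωB97M-V/def2-TZVP//B3LYP-D3(BJ)/def2-SVP in the gas phase and the energies are given in electronic energy, unless something else is named; a barrier is counted from the minimum at the reactant end of the path. How do the two ends of the path compare? Next comes a reaction energy in electronic energy between the minima at the two ends of the path at ωB97M-V/def2-TZVP//B3LYP-D3(BJ)/def2-SVP in the gas phase that comes to -8.8 kcal/mol. And how high is the climb between them? The calculation gives a barrier of 97.6 kcal/mol in electronic energy above the minimum at the reactant end of the path at ωB97M-V/def2-TZVP//B3LYP-D3(BJ)/def2-SVP in the gas phase. The blind forecast of 82.0 kcal/mol for the barrier in electronic energy above the minimum at the reactant end of the path at ωB97M-V/def2-TZVP//B3LYP-D3(BJ)/def2-SVP in the gas phase was 15.6 kcal/mol too low.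

What geometry goes with that climb? Take the hydrogen leaving C3. The calculation pairs C3-H3 measuring 1.11 Å at the reactant end of the path with C3-H3 measuring 1.17 Å at the transition state. The forecast of 1.35 Å for C3-H3 was 0.18 Å too long.

And where is H5 on its way to C4? Set beside C4-H5 measuring 1.10 Å at the product end of the path stands C4-H5 measuring 1.26 Å at the transition state. The forecast of 1.45 Å for C4-H5 was 0.19 Å too long.

What of the bonds that remain? The ring bond offers C7-C4 measuring 1.52 Å at the reactant end of the path and then C7-C4 measuring 2.15 Å at the transition state. The methyl carbon offers C5-H5 measuring 1.10 Å at the reactant end of the path and then C5-H5 measuring 1.41 Å at the transition state. Where H3 is to arrive, the optimised path has C5-H3 measuring 1.10 Å at the product end of the path and, at the saddle point, C5-H3 measuring 1.90 Å at the transition state.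

Distances are one measure, but how much bonding is present at each site? The bond orders are of Wiberg's kind, in the IAO basis and the charges are IAO charges, at B3LYP-D3(BJ)/def2-SVP. For the hydrogen in transit between C3 and C5, the structure carries a C3-H3 bond order of 0.77 at the transition state and a C5-H3 bond order of 0.15. The bond order of C7-C4 at the transition state, 0.37, and that of C5-H5, 0.39, are about the same. For the double bond of the product, the saddle point shows a C3-C7 bond order of 1.14 at the transition state.

Does charge shift on the two hydrogens? One of them appears as H5 with a charge of 0.13 e at the reactant end of the path and then H5 with a charge of 0.24 e at the transition state. The other appears as H3 with a charge of 0.09 e at the reactant end of the path and then H3 with a charge of 0.08 e at the transition state.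

Which bonds carry the motion across the saddle point? Of the stretching of the several forming and breaking bonds in the imaginary mode, C5-H5 makes up 59%. Next, of the stretching of the several forming and breaking bonds in the imaginary mode, C4-H5 makes up 25%.

How far has each bond come? C3-H3 stands at 16% of its change in bond order at the transition state, and C5-H3 stands at 15% of its change in bond order. C4-H5 stands at 54% of its change in bond order. C7-C4 stands at 62% of its change in bond order, and C5-H5 stands at 59% of its change in bond order. The several forming and breaking bonds have made 41% of their change in bond order on average. The structure also has a synchronicity of 0.69 at the transition state. Does anything interrupt the path? The path runs in one stage. And where does the saddle point stand along it? The blind forecast that the transition state would be central holds: the saddle point is central.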